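`Cl[Si:8]Cl.Clc1ccccc1[SiH3:1]`

Si8 in `Cl[Si:8]Cl` is bonded to two chlorine atoms and to nothing else. Si1 in `Clc1ccccc1[SiH3:1]` is bonded to three hydrogen atoms, H1 among them, and to a benzene ring. The ring carbon next to the one on Si1 carries a chlorine atom.

The reaction as a whole is `Cl[Si:8]Cl.Clc1ccccc1[SiH3:1]>>Clc1ccccc1[SiH2:1][SiH:8](Cl)Cl`. Two bonds form and one breaks: Si8-Si1 and Si8-H1 are the new bonds, and Si1-H1 breaks. The chlorine atoms on Si8 and the ring on Si1 stay in place.

As drawn, from left to right, this step is an insertion of a silylene into the Si-H bond of a hydrosilane.

What number belongs to the barrier of this step, and what happens to that number when the kind of energy or the level of theory is changed? How high is the saddle point to begin with?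

Energies are given in electronic energy at ωB97M-V/def2-TZVP//B3LYP-D3(BJ)/def2-SVP in the gas phase and a barrier is counted from the separated molecules, unless something else is named. The calculation finds a barrier that comes to 16.8 kcal/mol above the separated molecules, in electronic energy at ωB97M-V/def2-TZVP//B3LYP-D3(BJ)/def2-SVP in the gas phase.

What do the vibrations of the molecules do to that value? Zero-point energy is the energy of vibration that a molecule retains even at absolute zero. Once it is counted, the step has a barrier that comes to 17.0 kcal/mol above the separated molecules, in electronic energy with zero-point energy at ωB97M-V/def2-TZVP//B3LYP-D3(BJ)/def2-SVP in the gas phase. The step then shows a barrier that comes to 16.7 kcal/mol above the separated molecules, in enthalpy at ωB97M-V/def2-TZVP//B3LYP-D3(BJ)/def2-SVP in the gas phase.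

What does free energy make of the same saddle point? The step comes out with a barrier that comes to 28.6 kcal/mol above the separated molecules, in free energy (harmonic, 1 atm) at ωB97M-V/def2-TZVP//B3LYP-D3(BJ)/def2-SVP in the gas phase. The other treatment of the low modes gives a barrier that comes to 30.1 kcal/mol above the separated molecules, in free energy (low modes after Grimme, 1 atm) at ωB97M-V/def2-TZVP//B3LYP-D3(BJ)/def2-SVP in the gas phase.

And the standard state? With the harmonic treatment, the step has a barrier that comes to 26.7 kcal/mol above the separated molecules, in free energy (harmonic, 1 M) at ωB97M-V/def2-TZVP//B3LYP-D3(BJ)/def2-SVP in the gas phase. With the other treatment of the low modes, it has a barrier that comes to 28.2 kcal/mol above the separated molecules, in free energy (low modes after Grimme, 1 M) at ωB97M-V/def2-TZVP//B3LYP-D3(BJ)/def2-SVP in the gas phase.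

How does the bare electronic barrier respond when the geometries stay the same and the level of theory is exchanged? On the geometries optimised at B3LYP-D3(BJ)/def2-SVP, the saddle point's and those of the minima on both sides, the barrier in electronic energy above the separated molecules in the gas phase comes to 16.1 kcal/mol at B3LYP-D3(BJ)/def2-SVP, 17.6 kcal/mol at B3LYP-D3(BJ)/6-31G(d), 16.7 kcal/mol at M06-2X/def2-TZVP, 16.7 kcal/mol at ωB97X-D/def2-SVP and 16.8 kcal/mol at ωB97M-V/def2-TZVP.

Each of the other levels can then be held against the level of the geometries. Set against B3LYP-D3(BJ)/def2-SVP, B3LYP-D3(BJ)/6-31G(d)//B3LYP-D3(BJ)/def2-SVP raises the barrier, counted from the separated molecules, by 1.5 kcal/mol; both barriers are in electronic energy in the gas phase. Next, set against B3LYP-D3(BJ)/def2-SVP, M06-2X/def2-TZVP//B3LYP-D3(BJ)/def2-SVP moves the barrier, counted from the separated molecules, by 0.6 kcal/mol: the two values count as about the same; both barriers are in electronic energy in the gas phase. For the third, set against B3LYP-D3(BJ)/def2-SVP, ωB97X-D/def2-SVP//B3LYP-D3(BJ)/def2-SVP moves the barrier, counted from the separated molecules, by 0.6 kcal/mol: the two values count as about the same; both barriers are in electronic energy in the gas phase.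

Where does the step lead, once Si8 is bonded to both Si1 and the former H1?

The step has a reaction energy of -24.4 kcal/mol between the minima at the two ends of the path, in electronic energy at B3LYP-D3(BJ)/def2-SVP in the gas phase.

The path shows a reaction energy of -26.7 kcal/mol between the minima at the two ends of the path, in electronic energy at ωB97M-V/def2-TZVP//B3LYP-D3(BJ)/def2-SVP in the gas phase.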